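`F[B-:9](F)([CH2:7][CH:8]=[CH2:5])[N+:2](CC1OCCO1)=[CH2:4]`

A: Six atoms form the ring in which the bonds change: B9, C7, C8, C5, C4 and N2. The step as drawn runs `F[B-:9](F)([CH2:7][CH:8]=[CH2:5])[N+:2](CC1OCCO1)=[CH2:4]>>F[B:9](F)[N:2](CC1OCCO1)[CH2:4][CH2:5][CH:8]=[CH2:7]`.

B: What class of step is that?

A: The step drawn here, read from left to right, is a transfer of the allyl group from boron to the imine carbon within the adduct of an allylborane with an imine, over a ring of six, giving an aminoborane.

B: Go round the ring for me. Which bonds change?

A: C5-C4 forms and C7-B9 breaks. C8-C7 rises to a double bond, C5-C8 drops to a single bond, and N2-C4 drops to a single bond. The reactant carries a formal minus charge on B9 and a formal plus charge on N2; the product carries neither. B9 keeps both fluorines, and N2 keeps its methylene link to the five-membered ring with two oxygens.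

B: And the shape of the six at the saddle point?

A: The calculation has a boat: they lie roughly as in the boat form of cyclohexane.

B: Then the open questions. How high is the barrier, from which point is it counted, and how does the number move when the level of theory changes?

A: The convention comes first: unless something else is named, an energy here is an electronic energy at ωB97M-V/def2-TZVP on geometries from B3LYP-D3(BJ)/def2-SVP in the gas phase and a barrier is counted from the reactant at its lowest located minimum.

B: How high is it on that count?

A: The step faces a barrier of 15.9 kcal/mol in electronic energy above the reactant at its lowest located minimum at ωB97M-V/def2-TZVP//B3LYP-D3(BJ)/def2-SVP in the gas phase.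

B: The reactant is one molecule, so there are no separated partners to count from. Is the minimum at the reactant end of the path a starting point of its own?

A: It is, and from there the climb comes out as a barrier of 14.0 kcal/mol in electronic energy above the minimum at the reactant end of the path at ωB97M-V/def2-TZVP//B3LYP-D3(BJ)/def2-SVP in the gas phase.

B: Now hold the structures and change the level. What does each level give?

A: Keeping the structures of the saddle point and of the minima on both sides as B3LYP-D3(BJ)/def2-SVP gave them, the barrier in electronic energy above the reactant at its lowest located minimum in the gas phase is 11.2 kcal/mol at B3LYP-D3(BJ)/def2-SVP, 15.8 kcal/mol at ωB97X-D/6-311+G(d,p), 15.3 kcal/mol at ωB97X-D/def2-TZVP and 15.9 kcal/mol at ωB97M-V/def2-TZVP.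

B: And measured against the level that produced the geometries?

A: Set against B3LYP-D3(BJ)/def2-SVP, ωB97X-D/6-311+G(d,p)//B3LYP-D3(BJ)/def2-SVP raises the barrier, counted from the reactant at its lowest located minimum, by 4.6 kcal/mol; both barriers are in electronic energy in the gas phase.

B: The other shift?

A: Set against B3LYP-D3(BJ)/def2-SVP, ωB97X-D/def2-TZVP//B3LYP-D3(BJ)/def2-SVP raises the barrier, counted from the reactant at its lowest located minimum, by 4.1 kcal/mol; both barriers are in electronic energy in the gas phase.

B: Where does the step lead? C7 ends as the terminal alkene carbon, and B9 stands on N2 in the aminoborane.

A: The path has a -26.7 kcal/mol reaction energy in electronic energy between the minima at the two ends of the path at B3LYP-D3(BJ)/def2-SVP in the gas phase. The step has a -27.3 kcal/mol reaction energy in electronic energy between the minima at the two ends of the path at ωB97M-V/def2-TZVP//B3LYP-D3(BJ)/def2-SVP in the gas phase.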